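What can be read off before any energy is asked for? The drawing is `C1CC[S:4]CC1.C1C[CH:9]([Cl:3])C1>>C1CC[S+:4]([CH:9]2CCC2)CC1.[Cl-:3]`. The sulfide is a six-membered ring, and the chloride is a four-membered ring. S4 carries two methylene groups. C9 carries Cl3, one hydrogen and two ring methylene groups. The left side holds two neutral molecules, and the right side holds a cation with its formal charge on S4 beside a chloride anion. As drawn, from left to right, this step is a bimolecular alkylation of a sulfide by an alkyl halide to a sulfonium salt. The new bond is S4-C9, and C9-Cl3 is lost.

What should such a step cost, judged from the drawing alone? The forecaster reasoned that backside attack on a cyclobutane carbon would be harder than on an open-chain secondary carbon. It argued that the small ring would resist the widening of its internal angle. A barrier somewhat above that of a simple secondary alkyl chloride with a thioether was expected. For the products, the forecaster reasoned that charge separation without ion pairing would place them above the reactants.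

What has to be agreed before any such number means anything? Energies are given in electronic energy at ωB97M-V/def2-TZVP//B3LYP-D3(BJ)/ma-def2-SVP (with p functions on hydrogen) in a conductor-like polarizable continuum model of acetonitrile, unless something else is named, and a barrier is counted from the separated molecules; the geometries were optimised in that medium too. How high, then, is the saddle point? The calculation finds a 25.3 kcal/mol barrier in electronic energy above the separated molecules at ωB97M-V/def2-TZVP//B3LYP-D3(BJ)/ma-def2-SVP (with p functions on hydrogen) in a conductor-like polarizable continuum model of acetonitrile. The blind forecast of 28.0 kcal/mol for the barrier in electronic energy above the separated molecules at ωB97M-V/def2-TZVP//B3LYP-D3(BJ)/ma-def2-SVP (with p functions on hydrogen) in a conductor-like polarizable continuum model of acetonitrile was 2.7 kcal/mol too high.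

Is that the barrier, though, or only one of its forms? With the zero-point term included, the same saddle point stands at a 24.7 kcal/mol barrier in electronic energy with zero-point energy above the separated molecules at ωB97M-V/def2-TZVP//B3LYP-D3(BJ)/ma-def2-SVP (with p functions on hydrogen) in a conductor-like polarizable continuum model of acetonitrile. Next comes a 25.1 kcal/mol barrier in enthalpy above the separated molecules at ωB97M-V/def2-TZVP//B3LYP-D3(BJ)/ma-def2-SVP (with p functions on hydrogen) in a conductor-like polarizable continuum model of acetonitrile. The free energy of activation is the difference in Gibbs free energy between the saddle point and the separated reactants, at a stated temperature and standard state. The harmonic treatment yields a 35.2 kcal/mol barrier in free energy (harmonic, 1 atm) above the separated molecules at ωB97M-V/def2-TZVP//B3LYP-D3(BJ)/ma-def2-SVP (with p functions on hydrogen) in a conductor-like polarizable continuum model of acetonitrile. What happens once the low modes are handled differently? The answer is a 36.7 kcal/mol barrier in free energy (low modes after Grimme, 1 atm) above the separated molecules at ωB97M-V/def2-TZVP//B3LYP-D3(BJ)/ma-def2-SVP (with p functions on hydrogen) in a conductor-like polarizable continuum model of acetonitrile. The standard state still has to be named. The molar choice gives a 33.3 kcal/mol barrier in free energy (harmonic, 1 M) above the separated molecules at ωB97M-V/def2-TZVP//B3LYP-D3(BJ)/ma-def2-SVP (with p functions on hydrogen) in a conductor-like polarizable continuum model of acetonitrile. Combined with the low modes after Grimme, it gives a 34.8 kcal/mol barrier in free energy (low modes after Grimme, 1 M) above the separated molecules at ωB97M-V/def2-TZVP//B3LYP-D3(BJ)/ma-def2-SVP (with p functions on hydrogen) in a conductor-like polarizable continuum model of acetonitrile.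

Does the figure survive a change of method on unchanged geometries? With the saddle point and the minima on both sides kept as optimised at B3LYP-D3(BJ)/ma-def2-SVP (with p functions on hydrogen), the barrier in electronic energy above the separated molecules in a conductor-like polarizable continuum model of acetonitrile comes to 16.2 kcal/mol at B3LYP-D3(BJ)/ma-def2-SVP (with p functions on hydrogen), 19.4 kcal/mol at B3LYP-D3(BJ)/def2-TZVP, 26.7 kcal/mol at M06-2X/def2-TZVP and 25.3 kcal/mol at ωB97M-V/def2-TZVP.

And what does the surrounding medium contribute? Going from the gas phase to a conductor-like polarizable continuum model of acetonitrile at B3LYP-D3(BJ)/ma-def2-SVP (with p functions on hydrogen), both on the geometries optimised in a conductor-like polarizable continuum model of acetonitrile, in electronic energy, lowers the barrier, counted from the separated molecules, by 11.1 kcal/mol. The same comparison can be asked of two further media. Going from the gas phase to a conductor-like polarizable continuum model of dichloromethane at B3LYP-D3(BJ)/ma-def2-SVP (with p functions on hydrogen), both on the geometries optimised in a conductor-like polarizable continuum model of acetonitrile, in electronic energy, lowers the barrier, counted from the separated molecules, by 9.8 kcal/mol. Going from the gas phase to a conductor-like polarizable continuum model of water at B3LYP-D3(BJ)/ma-def2-SVP (with p functions on hydrogen), both on the geometries optimised in a conductor-like polarizable continuum model of acetonitrile, in electronic energy, lowers the barrier, counted from the separated molecules, by 11.4 kcal/mol.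

Where does the step lead? The path ends with a reaction energy of -5.0 kcal/mol in electronic energy between the minima at the two ends of the path at ωB97M-V/def2-TZVP//B3LYP-D3(BJ)/ma-def2-SVP (with p functions on hydrogen) in a conductor-like polarizable continuum model of acetonitrile. The geometry's own level has a reaction energy of -8.6 kcal/mol in electronic energy between the minima at the two ends of the path at B3LYP-D3(BJ)/ma-def2-SVP (with p functions on hydrogen) in a conductor-like polarizable continuum model of acetonitrile. The two sides, once apart, show a reaction energy of -0.9 kcal/mol in electronic energy between the separate, relaxed molecules of the two sides at ωB97M-V/def2-TZVP//B3LYP-D3(BJ)/ma-def2-SVP (with p functions on hydrogen) in a conductor-like polarizable continuum model of acetonitrile. The blind forecast of 8.0 kcal/mol for the reaction energy in electronic energy between the separate, relaxed molecules of the two sides at ωB97M-V/def2-TZVP//B3LYP-D3(BJ)/ma-def2-SVP (with p functions on hydrogen) in a conductor-like polarizable continuum model of acetonitrile was 8.9 kcal/mol too high.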